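`CC(=O)[C:8]#[N+:5][O-:6].CC[CH:7]=[S:9]`

Five atoms make up the ring in which the bonds change: C8, N5 and O6 from one molecule, C7 and S9 from the other. The rest of each molecule hangs off that ring. Here is the step as drawn: `CC(=O)[C:8]#[N+:5][O-:6].CC[CH:7]=[S:9]>>CC[C@H:7]1[O:6][N:5]=[C:8](C(C)=O)[S:9]1`. The step drawn here, read from left to right, is a 1,3-dipolar cycloaddition of a nitrile oxide to a thiocarbonyl group.

Take the left side. In `CC(=O)[C:8]#[N+:5][O-:6]` a chain runs from the acetyl group to C8, C8 is triply bonded to N5, and N5 is bonded to O6 at the end of the chain. N5 carries the positive charge and O6 the negative one. The two ends of this three-atom unit are therefore C8 and O6. In `CC[CH:7]=[S:9]` C7 carries an ethyl group and a hydrogen, and it is doubly bonded to S9.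

On the right, `CC[C@H:7]1[O:6][N:5]=[C:8](C(C)=O)[S:9]1` is a five-membered ring that runs C7, O6, N5, C8, S9 and back to C7. Two bonds form: C8-S9 and O6-C7. S9 ends up bonded to both C7 and C8, and O6 ends up bonded to both N5 and C7. S9-C7 drops to a single bond. C8-N5 is drawn triple on the left and double on the right. N5 stands between C8 and O6 in the chain and stands between them in the ring too. The formal charges on N5 and O6 are gone from the right side as drawn. The acetyl group stays outside the ring on C8, the ethyl group stays outside the ring on C7, and C7 is now a stereocentre.

What a synthetic chemist wants from the calculation is the height of the climb and where on the way its top lies. Both need energies, and here barriers are counted from the complex of the two partners; unless something else is named they are given in electronic energy, in the gas phase, at B3LYP-D3(BJ)/def2-SVP. Charges are IAO charges and bond orders are Wiberg bond orders in the IAO basis.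

The pairs to watch are C8 with S9 and O6 with C7. 25% into the stretch of the path in which the bonds change, the electronic energy at B3LYP-D3(BJ)/def2-SVP in the gas phase stands at 5.2 kcal/mol above the complex of the two partners; C8-S9 is 2.56 Å long (bond order 0.18), O6-C7 is 2.46 Å long (0.15).

Where along this stretch does the transition state lie? The transition state lies at 34% of the stretch of the path in which the bonds change.

How high is that top? The calculation gives a barrier of 5.7 kcal/mol in electronic energy above the complex of the two partners at B3LYP-D3(BJ)/def2-SVP in the gas phase. Beside it stands a barrier of 7.7 kcal/mol in electronic energy above the complex of the two partners at ωB97M-V/def2-TZVP//B3LYP-D3(BJ)/def2-SVP in the gas phase.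

And how far have the bond changes come at that top? Judged by how far the bond changes have come at the transition state, 23% on average (under 40% early, over 60% late), the transition state is early; the per cent of the stretch says where it lies on the way, which is another measure. The path runs in one stage.

Now back to C8 with S9 and O6 with C7, past the top. 51% into the stretch of the path in which the bonds change, the electronic energy at B3LYP-D3(BJ)/def2-SVP in the gas phase stands at 3.2 kcal/mol above the complex of the two partners; C8-S9 is 2.28 Å long (bond order 0.50), O6-C7 is 2.17 Å long (0.37). The point at 51% of that stretch is not the path's end: its energy stands 36.5 kcal/mol above the minimum at the product end of the path. For the step, the calculation finds a reaction energy of -33.3 kcal/mol in electronic energy between the minima at the two ends of the path at B3LYP-D3(BJ)/def2-SVP in the gas phase. For steps of this kind the more reliable ωB97M-V/def2-TZVP puts the reaction energy about 10 kcal/mol lower than B3LYP-D3(BJ)/def2-SVP does, which would make it about -43 kcal/mol for this step.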